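`[BH3-:7][NH3+:4].N#CC[N:1]=[CH2:9]>>[BH2:7][NH2:4].N#CC[NH:1][CH3:9]`

`[BH3-:7][NH3+:4].Clc1cccc([N:1]=[CH2:9])c1>>[BH2:7][NH2:4].Clc1cccc([NH:1][CH3:9])c1`

The pair shown is made of two reactions of a single class: from left to right as drawn, a transfer of two hydrogens from an amine borane to an imine each time.

One swap on one nitrogen separates the two schemes: N1 carries a cyanomethyl group in the cyanomethyl member and a 3-chlorophenyl group in the 3-chlorophenyl member. On the left-hand side of each reaction stand the amine borane, with a negative formal charge on B7 and a positive one on N4, and the imine, with a double bond between N1 and the methylene carbon C9. On the right-hand side stand a neutral boron-nitrogen compound, which holds B7 and N4 with H7 and H4 gone, and a secondary amine, with C9 now a methyl carbon. For both members, the right-hand side has two bonds that the left-hand side lacks, H4-N1 and H7-C9. Two bonds are gone, H4-N4 and B7-H7, and C9-N1 drops to a single bond. The varied group stands directly on N1 on both sides, on an atom whose bonds change and next to C9. In the cyanomethyl member, a methylene carbon is bonded to N1 and bears the cyano group. In the 3-chlorophenyl member, a ring carbon is bonded to N1, and the chlorine stands further off, at the meta position of the six-membered ring.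

Two reaction energies within 1.0 kcal/mol of each other are too close to call; otherwise the more negative one is named as the lower; only the kind of energy changes; level and medium stay B3LYP-D3(BJ)/def2-SVP and the gas phase; structures are not part of the comparison: reactants and products are those of B3LYP-D3(BJ)/def2-SVP, and so are the harmonic frequencies; a reaction energy is, for both members, the difference between the separate, relaxed molecules of the two sides, left-hand side subtracted from right-hand side; the conditions behind a free energy are an ideal gas at 1 atm for each molecule, and 298.15 K.

The reaction energies in electronic energy are -35.3 kcal/mol (the cyanomethyl member) and -36.5 kcal/mol (the 3-chlorophenyl member): the 3-chlorophenyl member is lower in reaction energy by 1.2 kcal/mol.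

For the reaction energy in free energy the calculation returns -33.5 kcal/mol for the cyanomethyl member and -35.3 kcal/mol for the 3-chlorophenyl member; the 3-chlorophenyl member's reaction energy is the lower of the two, by 1.8 kcal/mol.

Subtracting the cyanomethyl member's reaction energy from the 3-chlorophenyl member's gives the energy of a formal exchange: the 3-chlorophenyl member's reaction forwards, the cyanomethyl member's backwards.

The shifts from electronic energy to free energy are +1.8 kcal/mol (the cyanomethyl member) and +1.2 kcal/mol (the 3-chlorophenyl member); the difference reads -1.2 kcal/mol in electronic energy and -1.8 kcal/mol in free energy and so changes by 0.6 kcal/mol.

From 125 reactions of this class 151 pairs were formed and counted: a pair's difference changes by a median of 0.4 kcal/mol, against 2.0 kcal/mol for a reaction energy alone, both as sizes; in eight pairs out of ten the change is 0.8 kcal/mol or less; 95 pairs can be ranked in electronic energy, and in free energy the ranking is unchanged in 83, reversed in none and lost, as too close, in 12; this pair was itself counted.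

If the pair is a new one of this class, estimate the difference in free energy by the one in electronic energy; eight times out of ten the two lie within 0.8 kcal/mol; of the 95 ranked pairs the ranking survives in 83; for a single reaction energy the median shift is 2.0 kcal/mol, two times the difference's 0.4 kcal/mol or more; the counts compare one setting with the other and give no verdict on the harmonic treatment.

Held against that rule, this pair's difference changes by 0.6 kcal/mol, within the rule's 0.8 kcal/mol; and the 3-chlorophenyl member keeps the lower reaction energy from electronic energy to free energy.

How often such an estimate holds was counted on some computed cases of the class; for further cases it may hold less often.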